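`C[N:6]=[CH2:3].C[N:4](N)[CH2:8]C`

Take the bonds that have to be made and broken between N4, C3, C8 and N6 in this reaction: `C[N:6]=[CH2:3].C[N:4](N)[CH2:8]C>>C[N:6]([CH2:3][N:4](C)N)[CH2:8]C`. In this step, as in every member of its class, two carbon-nitrogen bonds form, a carbon-nitrogen bond breaks and a carbon-nitrogen double bond becomes a single bond; the members are steps that start from two molecules, all from a public data set and recomputed here. The sorting looks at the changing bonds and at which of them share an atom, at nothing beyond in the molecules; the members hold up to 10 non-hydrogen atoms.

What are the two molecules? On the left stands an imine: C3 is a methylene carbon doubly bonded to N6, and N6 carries a methyl group. Beside it stands a hydrazine: N4 carries a methyl group, an amino group and an ethyl group, and C8 is the methylene carbon of that ethyl group. Which atoms pair up? N4-C3 forms, joining the substituted nitrogen of the hydrazine to the methylene end of the imine. C8-N4 breaks and C8-N6 forms, giving the ethyl group a new nitrogen partner. C3-N6 drops to a single bond. At the saddle point, N4, C3, N6 and C8 make up a ring of four atoms. And what is new in the product? You have a methylene bridge, C3, between two nitrogens: N6 bears the methyl and ethyl groups, and N4 bears the methyl and amino groups.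

Measured from the separated molecules, the two barriers share one level, B3LYP-D3(BJ)/def2-SVP in the gas phase, which also gave geometries and harmonic frequencies; in this class two molecules meet at the saddle point. At absolute zero the vibrations still hold energy, the zero-point energy; its change up to the saddle point corrects the electronic barrier. A correction of +0.2 kcal/mol leads from this step's barrier of 66.0 kcal/mol in electronic energy to 66.2 kcal/mol with zero-point energy. +1.2 kcal/mol is the median correction over 102 of the class's steps, and +0.1 kcal/mol to +1.9 kcal/mol holds four in five of them; the step told here lies inside that range. An estimate for a further step of the class: its electronic barrier and 1.2 kcal/mol on top, give or take 1.1 kcal/mol; at least four counted steps in five bear that out. 66.0 kcal/mol plus 1.2 kcal/mol makes 67.2 kcal/mol; computed: 66.2 kcal/mol; the gap, 1.0 kcal/mol, lies inside the margin. With the geometries unchanged, a better level, ωB97M-V/def2-TZVP, gives this step an electronic barrier of 73.3 kcal/mol.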